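Start with what sits around the reacting atoms. In the sulfide `CC[S:5]CC(=O)OC`, the sulfur S5 has two carbon neighbours: an ethyl group and a methylene group that carries the ester group. In the peracid `C[C:6](=[O:1])[O:8][OH:4]`, C6 holds a methyl group and the carbonyl oxygen O1, and the chain runs on from C6 through O8 to O4, which ends in H4. The step as drawn is `CC[S:5]CC(=O)OC.C[C:6](=[O:1])[O:8][OH:4]>>CC[S@@:5](CC(=O)OC)=[O:4].C[C:6]([OH:1])=[O:8]`. As drawn, from left to right, this step is an oxidation of a sulfide or thiophene at sulfur by a peracid. The barrier is computed for the neutral sulfide and the neutral peracid in the gas phase, so it gives no rate, and this step alone does not show how a sulfide compares with its sulfoxide.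

Read the two sides against each other. The oxygen O4 ends up on S5, and H4 ends up on O1. So S5-O4 forms and H4-O1 forms, while O4-H4 breaks and O4-O8 breaks. That makes two bonds that form and two that break.

From these structures one would expect S5 to attack O4 directly. The forecaster reasoned that the ester group would pull some electron density away from S5 and make it a poorer nucleophile. It judged that a good oxygen donor and a strongly downhill reaction should still hold the barrier down. The forecaster expected an early transition state because so much energy should be released. It expected O4-O8 to change first, with H4 still on O4 at the saddle point. The forecaster pictured H4 crossing to O1 only once O4-O8 had broken. That should give a path in two stages.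

Now to the calculation. What follows is electronic energy at B3LYP-D3(BJ)/def2-SVP in the gas phase, with each barrier counted from the complex of the two partners, wherever nothing else is named. The bond orders are of Wiberg's kind, in the IAO basis and the charges are IAO charges.

The bonds to look at are S5-O4 and O4-O8, with O4-H4 beside them. 24% of the way along the stretch of the path in which the bonds change, the electronic energy at B3LYP-D3(BJ)/def2-SVP in the gas phase lies 13.8 kcal/mol above the complex of the two partners; S5-O4 measures 2.33 Å (bond order 0.26), H4-O1 measures 1.71 Å (0.11), O4-H4 measures 1.00 Å (0.74), O4-O8 measures 1.67 Å (0.69).

Where does the transition state lie? The transition state lies at 41% of the stretch of the path in which the bonds change. The blind forecast that the transition state would be early holds: early or late is judged here by the bond orders: on average the four forming and breaking bonds have come 27% of their way at the transition state (early under 40%, late over 60%), which makes it early; the place on the way, in per cent of the stretch, is a second measure. At that point on the path, at the transition state, S5-O4 is further along than O4-H4.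

How high is the climb? It comes out as a barrier of 23.1 kcal/mol in electronic energy above the complex of the two partners at ωB97M-V/def2-TZVP//B3LYP-D3(BJ)/def2-SVP in the gas phase. Beside that figure stands a barrier of 15.3 kcal/mol in electronic energy above the complex of the two partners at B3LYP-D3(BJ)/def2-SVP in the gas phase. The blind forecast of 13.0 kcal/mol for the barrier in electronic energy above the complex of the two partners at B3LYP-D3(BJ)/def2-SVP in the gas phase proved 2.3 kcal/mol too low.

Do the two bonds on O4 change together or one after the other? The blind forecast that O4-O8 would change before O4-H4 along the path holds: along the path O4-H4 lags behind O4-O8. O4-O8 is half changed at 42% of the stretch of the path in which the bonds change, and O4-H4 is half changed at 89% of that stretch. On the hydrogen side, along the path H4-O1 and O4-H4 change together. As for the shape of the profile, the blind forecast that the path would run in two stages does not hold: the path has a single stage.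

The bond to watch from here is H4-O1, with the other three beside it. 100% of the way along the stretch of the path in which the bonds change, the electronic energy at B3LYP-D3(BJ)/def2-SVP in the gas phase lies 16.2 kcal/mol below the complex of the two partners; S5-O4 measures 1.63 Å (bond order 1.06), H4-O1 measures 1.03 Å (0.65), O4-H4 measures 1.53 Å (0.21), O4-O8 measures 2.33 Å (0.02). The path goes on beyond the point at 100% of that stretch: the energy there is still 23.5 kcal/mol above the minimum at the product end of the path. The step as a whole has a -39.7 kcal/mol reaction energy in electronic energy between the minima at the two ends of the path at B3LYP-D3(BJ)/def2-SVP in the gas phase. Oxidised sulfur needs a larger basis than def2-SVP. With the geometries unchanged, a better level, ωB97M-V/def2-TZVP, gives this step a reaction energy of -49.8 kcal/mol.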